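In `CCC(=O)[C:10]1=[CH:4][CH:2]=[CH:7][CH2:8][S:3](=O)(=O)[CH2:5]1>>CCC(=O)[C:10](/[CH:4]=[CH:2]\[CH:7]=[CH2:8])=[CH2:5].O=[S:3]=O` two bonds have to break, C8-S3 and C5-S3, both at the sulfur atom S3. The step drawn here, read from left to right, is a cheletropic loss of sulfur dioxide from a 2,7-dihydrothiepine 1,1-dioxide to a hexa-1,3,5-triene whose middle double bond is cis along the chain. The reactant `CCC(=O)[C:10]1=[CH:4][CH:2]=[CH:7][CH2:8][S:3](=O)(=O)[CH2:5]1` is a seven-membered ring of six carbon atoms and S3, which carries two oxygen atoms and is bonded to the methylene carbons C8 and C5. C5 is bonded to C10, which bears a propanoyl group through its carbonyl carbon and a double bond to C4. C4 is joined by a single bond to C2, C2 by a double bond to C7, and C7 by a single bond to C8. C4, C2 and C7 each bear one hydrogen atom, and C8 and C5 each bear two. Loss of C8-S3 and C5-S3 sets free S3 with its two oxygen atoms as sulfur dioxide, `O=S=O`. The carbon skeleton opens to the chain `[CH2:8]=[CH:7]/[CH:2]=[CH:4]\[C:10](=[CH2:5])C(=O)CC`, in which C8-C7, C2-C4 and C10-C5 rise to double bonds and C7-C2 and C4-C10 drop to single bonds. C8 and C5 are now methylene ends, each bonded to one carbon atom alone. Measured from the reactant at its lowest located minimum, the two barriers share one level, B3LYP-D3(BJ)/def2-SVP, which also gave geometries and harmonic frequencies; the gas counts as ideal, 1 atm, 298.15 K; in this class one molecule passes through the saddle point. Three terms lead from the electronic barrier to the free energy of activation: zero-point energy, thermal enthalpy, and minus the temperature times the entropy, each as a change. This step's barrier: 20.5 kcal/mol in electronic energy, 16.4 kcal/mol in free energy; the correction is -4.1 kcal/mol. One molecule keeps its translation and nearly all its rotation: the entropy term alone comes to -1.9 kcal/mol. 109 of this class's steps give a median correction of -4.0 kcal/mol; their middle four fifths span -4.7 kcal/mol to -3.1 kcal/mol; the step told here lies inside that range. An estimate for a further step of the class: its electronic barrier with 4.0 kcal/mol taken off, give or take 0.9 kcal/mol; at least four counted steps in five bear that out. For this step the median correction gives 16.5 kcal/mol, the computed barrier 16.4 kcal/mol: a gap of 0.1 kcal/mol, inside the margin. B3LYP-D3(BJ)/def2-SVP puts this step's electronic barrier too low: on the same geometries ωB97M-V/def2-TZVP gives 37.1 kcal/mol.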